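`C=[CH:8][CH:3]=O.N[NH2:2]`

What do the drawn structures show? In both members the aldehyde `C=[CH:8][CH:3]=O` carries its formyl carbon C3 on the vinyl carbon C8. The partner brings a nitrogen, N2, that bears the hydrogen H2. In the hydrogen member, `C=[CH:8][CH:3]=O.N[NH2:2]>>C=[CH2:8].N[NH:2][CH:3]=O`, the partner is `N[NH2:2]`, and N2 has one amino group and a further hydrogen beside H2. In the amino member, `C=[CH:8][CH:3]=O.N[NH:2]N>>C=[CH2:8].N[N:2](N)[CH:3]=O`, the partner is `NNN`, and that further hydrogen is replaced by another amino group.

Which bonds change? N2-C3 forms and H2-C8 forms, while N2-H2 breaks and C3-C8 breaks. The products are ethene, `C=[CH2:8]`, and a formylated nitrogen compound, `N[NH:2][CH:3]=O` or `N[N:2](N)[CH:3]=O`. At the transition state the reacting atoms N2, H2, C8 and C3 form a ring of four atoms. The varied group sits directly on N2, an atom that takes part in two of the four changing bonds.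

What would one expect from this one change? The forecaster reasoned that another nitrogen on N2 should weaken the N2-H2 bond and let the hydrogen go over to carbon more readily. It reasoned also that the neighbouring lone pairs would repel one another and make N2 a better donor toward C3. Against this the forecaster thought the added group would pull electron density away inductively. The forecaster judged that the first two effects would outweigh the counterweight, because it pictured the hydrogen transfer as the most demanding part of the ring. The forecaster expected the amino member to have the lower barrier, by a small margin.

How are the energies counted? Throughout, barriers are counted from the separate reactants, each as the data set optimised it on its own; unless something else is named they are given in electronic energy, in the gas phase, at B3LYP-D3/TZVP. The energies are the RGD1 data set's own, at B3LYP-D3/TZVP; the set assigned each saddle point to its reaction with a trained classifier and reports no path followed from any of them at a DFT level; bond orders and charges are ours, at B3LYP-D3(BJ)/def2-SVP on the data set's geometries.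

On the two barriers side by side, the blind forecast that the amino member would have the lower barrier holds: the barrier in electronic energy at B3LYP-D3/TZVP in the gas phase (above the separate reactants, each as the data set optimised it on its own) for the amino member, 56.3 kcal/mol, is lower than that for the hydrogen member, 57.8 kcal/mol. The blind forecast of 2.0 kcal/mol for the gap by which the amino member would lie below the other, both barriers taken in electronic energy at B3LYP-D3/TZVP in the gas phase (above the separate reactants, each as the data set optimised it on its own), came out 0.5 kcal/mol too large, which counts as a hit. From one member to the other, the barrier in electronic energy at B3LYP-D3/TZVP in the gas phase (above the separate reactants, each as the data set optimised it on its own) of the amino member lies 1.5 kcal/mol below that of the hydrogen member.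

What does each saddle point show? Here by bond order is meant the Wiberg bond order in the IAO basis, by charge the IAO charge, at B3LYP-D3(BJ)/def2-SVP on the data set's geometries. The group stands on N2. The bond to ask about next is N2-C3. In the calculation, N2-C3 is further along than H2-C8 at the transition state of the hydrogen member, and at the transition state of the hydrogen member, N2-C3 and C3-C8 are about equally far along. For the carbon-carbon bond of the same member, at the transition state of the hydrogen member, C3-C8 is further along than H2-C8. Turning to the other member, at the transition state of the amino member, H2-C8 is less advanced than N2-C3, and N2-C3 and C3-C8 are about equally far along at the transition state of the amino member. As to position, the transition state is central in both members.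

Where do the two differ at the saddle point? On the substituted atom itself, the charge on N2 at the transition state of the amino member, -0.06 e, is more positive than that at the transition state of the hydrogen member, -0.26 e. For the rest, the two members are about the same in the mean share of their change in bond order that the four forming and breaking bonds have made, the charge on H2, the charge on C3, the charge on C8 and the synchronicity, all at the transition state.

And the product side? Computed for the two steps, the reaction energy in electronic energy at B3LYP-D3/TZVP in the gas phase (between the molecules of the two sides, each as the data set optimised it on its own) for the amino member, -7.2 kcal/mol, is higher than that for the hydrogen member, -14.4 kcal/mol.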